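In `C[C@@H:2]1[N:3]=[N:9][CH2:6][CH:1]=[C:7]1C1CC1>>C/[CH:2]=[C:7](\C1CC1)[CH:1]=[CH2:6].[N:3]#[N:9]`, the reacting carbon C2 bears a methyl group and one hydrogen and is a stereocentre, while the other reacting carbon, C6, is a methylene carrying two hydrogens. Next to C2 stands C7, which carries a cyclopropyl group, and next to C6 stands C1, which carries one hydrogen. The reactant is a ring of six atoms that holds one nitrogen-nitrogen double bond and one carbon-carbon double bond. N3 is the ring nitrogen on C2, N9 the ring nitrogen on C6, and the carbon-carbon double bond joins C1 to C7. In the reaction two bonds break, C2-N3 and C6-N9, and both nitrogens leave the ring as dinitrogen, in which N3-N9 rises to a triple bond. Among the carbons, C2-C7 rises to a double bond, C1-C6 rises to a double bond, and C7-C1 drops to a single bond. The product is an open-chain diene, with carbon and hydrogen alone on C2 and C6 and with C6 as its methylene end.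

A card (the numbers of one class's reactions, counted together) of this reaction's class rests on 48 reactions that we have computed ourselves; each is, as drawn, a retro-Diels-Alder loss of dinitrogen from a 3,6-dihydropyridazine to a diene; these reactions all start from a 3,6-dihydropyridazine with groups beside nitrogen and on the double bond; where a reaction has more than one path, the card counts the one that forms the new stereogenic double bond in the (Z) form. The setting: electronic energy, ωB97M-V/def2-TZVP//B3LYP-D3(BJ)/def2-SVP, the gas phase; a barrier is measured from the minimum at the reactant end of the path. Half of the card's barriers lie under 14.0 kcal/mol, half over it; the middle eight tenths reach from 11.0 kcal/mol to 16.7 kcal/mol. For a member left out, the estimate by the others' median lies 2.1 kcal/mol from its calculated barrier on the mean; it comes within two kcal/mol for 40% of the members. The card's estimate for this reaction, made without it, comes to 14.0 kcal/mol. 12.8 kcal/mol is the barrier from this reaction's own calculation. Among the card's barriers this one lies inside the span that holds eight of ten. The estimate came out 1.2 kcal/mol too high, a miss smaller than the card's mean error of 2.1 kcal/mol. Of the two breaking bonds the card counts, in each reaction, the shorter and the longer; at the saddle point, the shorter breaking bond (C6-N9 here) measures 1.71 Å to 1.84 Å in eight of ten of the card's reactions, 1.80 Å by the card's estimate and 1.82 Å in the calculation; the longer breaking bond (C2-N3 here) measures 1.85 Å to 1.97 Å in eight of ten of the card's reactions, 1.88 Å by the card's estimate and 1.85 Å in the calculation.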